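`O=C[C:3](/[CH:9]=[CH:5]/CCCC[CH:6]=[CH2:1])=[CH2:4]`

Start with what sits around the reacting carbons. An aldehyde group hangs on C3, and C3 also carries the methylene end C4 and the chain carbon C9. C5 and C6 are joined through a chain of four methylene groups, and C1 is a bare methylene end on C6. The step as drawn is `O=C[C:3](/[CH:9]=[CH:5]/CCCC[CH:6]=[CH2:1])=[CH2:4]>>O=C[C:3]1=[CH:9][C@@H:5]2CCCC[C@@H:6]2[CH2:1][CH2:4]1`.

The step drawn here, read from left to right, is an intramolecular Diels-Alder reaction.

Two bonds form, C5-C6 and C4-C1. C9-C3 rises to a double bond. C5-C9, C3-C4 and C6-C1 each drop to a single bond. The product carries two fused six-membered rings. The ring fusion at the saddle point is cis.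

The forecaster reasoned that the aldehyde would draw electron density out of the diene and that the unactivated terminal alkene would give no strong donor-acceptor match. It reasoned that the tether would hold the reacting ends close and would spare much of the orientational cost. The forecaster thought the cis arrangement would force some eclipsing in the tether. The forecaster judged the barrier from that balance. For the reaction energy the forecaster reasoned that trading two pi bonds for two sigma bonds would run strongly downhill. It expected the aldehyde to stay conjugated with the new double bond. It expected the cis ring fusion and the disrupted diene-aldehyde conjugation to cost a part of that energy.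

The setting, unless another is named: electronic energy, ωB97M-V/def2-TZVP//B3LYP-D3(BJ)/def2-SVP, the gas phase, with a barrier measured from the reactant at its lowest located minimum.

The climb to the saddle point comes out as a 21.4 kcal/mol barrier at ωB97M-V/def2-TZVP//B3LYP-D3(BJ)/def2-SVP in the gas phase, in electronic energy, above the reactant at its lowest located minimum. The blind forecast of 26.0 kcal/mol for the barrier in electronic energy above the reactant at its lowest located minimum at ωB97M-V/def2-TZVP//B3LYP-D3(BJ)/def2-SVP in the gas phase came out 4.6 kcal/mol too high.

With zero-point energy counted, the calculation has a 22.6 kcal/mol barrier at ωB97M-V/def2-TZVP//B3LYP-D3(BJ)/def2-SVP in the gas phase, in electronic energy with zero-point energy, above the reactant at its lowest located minimum. The enthalpy of activation is the heat content of the saddle point minus that of the reactant, with vibrational and thermal energy counted in. For that quantity the climb stands at a 21.0 kcal/mol barrier at ωB97M-V/def2-TZVP//B3LYP-D3(BJ)/def2-SVP in the gas phase, in enthalpy, above the reactant at its lowest located minimum. Harmonic free energy brings us to a 26.4 kcal/mol barrier at ωB97M-V/def2-TZVP//B3LYP-D3(BJ)/def2-SVP in the gas phase, in free energy (harmonic, 1 atm), above the reactant at its lowest located minimum. The other standard state gives a 26.4 kcal/mol barrier at ωB97M-V/def2-TZVP//B3LYP-D3(BJ)/def2-SVP in the gas phase, in free energy (harmonic, 1 M), above the reactant at its lowest located minimum. Treating the low modes after Grimme leads to a 25.1 kcal/mol barrier at ωB97M-V/def2-TZVP//B3LYP-D3(BJ)/def2-SVP in the gas phase, in free energy (low modes after Grimme, 1 atm), above the reactant at its lowest located minimum. Its partner on the other standard state is a 25.1 kcal/mol barrier at ωB97M-V/def2-TZVP//B3LYP-D3(BJ)/def2-SVP in the gas phase, in free energy (low modes after Grimme, 1 M), above the reactant at its lowest located minimum.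

Now to where the step leads. The path ends on a reaction energy of -43.5 kcal/mol at ωB97M-V/def2-TZVP//B3LYP-D3(BJ)/def2-SVP in the gas phase, in electronic energy, between the minima at the two ends of the path. The geometry method has a reaction energy of -41.7 kcal/mol at B3LYP-D3(BJ)/def2-SVP in the gas phase, in electronic energy, between the minima at the two ends of the path. Reactant and product give a reaction energy of -47.3 kcal/mol at ωB97M-V/def2-TZVP//B3LYP-D3(BJ)/def2-SVP in the gas phase, in electronic energy, between the reactant and the product, each at its lowest located minimum. The blind forecast of -38.0 kcal/mol for the reaction energy in electronic energy between the reactant and the product, each at its lowest located minimum at ωB97M-V/def2-TZVP//B3LYP-D3(BJ)/def2-SVP in the gas phase came out 9.3 kcal/mol too high.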